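The step as drawn reads `[N-:4]=[N+:7]=[O:6].COC(=O)C[C:8]#[C:5]C>>COC(=O)C[c:8]1[o:6][n:7][n:4][c:5]1C`. As drawn, from left to right, this step is a 1,3-dipolar cycloaddition of nitrous oxide to an alkyne.

Which groups sit on the reacting atoms? The alkyne is an open-chain methyl ester with its triple bond between C8 and C5. C8 carries a methylene group, which links it to the ester group, and C5 carries a methyl group. Nitrous oxide has no substituent: it is a chain of three atoms, N4, N7 and O6, with N7 in the middle, a formal positive charge on N7 and a formal negative charge on N4.

What stands on the product side? One molecule stands there, with the two reactants joined in a ring of five atoms: one oxygen, two nitrogens and two carbons. It bears no formal charge.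

Which bonds are new? There are two: O6-C8 forms and N4-C5 forms. The oxygen end of nitrous oxide is bonded to the carbon with the methylene group, and the nitrogen end to the carbon with the methyl group.

Which bonds are gone? None of the drawn connections is lost. C8-C5, triple on the left, stands in the ring on the right, and O6-N7 and N7-N4, both drawn double in nitrous oxide, stand in it too.

Throughout this class two molecules become one; a single level serves throughout, B3LYP-D3(BJ)/def2-SVP in the gas phase, for geometries and harmonic frequencies too; for both reaction energies the reactant side's energy is taken off the product side's: a difference between the separate, relaxed molecules of the two sides. In electronic energy the reaction energy is -45.1 kcal/mol, with zero-point energy -41.6 kcal/mol: this step's correction comes to +3.5 kcal/mol. Joining two molecules into one turns part of their free motion into vibrations; each vibration holds zero-point energy even at absolute zero, and the product side carries more of that energy: the surplus is the correction. Across all classes, over 30,156 computed steps in which two molecules become one (none larger than 28 non-hydrogen atoms), the median of the corrections is +4.5 kcal/mol and four in five fall between +3.4 kcal/mol and +5.6 kcal/mol; so the rule by the count of molecules reads, for a step of no known class: its electronic reaction energy plus 4.5 kcal/mol, with 1.1 kcal/mol as the margin. That margin comes from the classes counted, most of them cycloadditions, and holds less often outside them. Within the class, over 119 counted steps, the correction has its median at +3.6 kcal/mol; +3.3 kcal/mol to +3.8 kcal/mol holds four of five; the step told here stands inside that range. For a further step of the class: add 3.6 kcal/mol to its electronic reaction energy to obtain the one with zero-point energy; margin 0.3 kcal/mol, that range's farthest reach from its median, which covers at least four in five of the counted steps; it is the correction's spread that the margin measures: how accurate the reaction energy is at this level is another matter. The rule by the count of molecules, worked on this step, gives -40.6 kcal/mol where the calculation has -41.6 kcal/mol: 1.0 kcal/mol apart, inside that rule's margin of 1.1 kcal/mol. With the class known, -45.1 kcal/mol plus 3.6 kcal/mol comes to -41.5 kcal/mol, which leaves 0.1 kcal/mol to the computed -41.6 kcal/mol, inside the class's margin of 0.3 kcal/mol; on this step the class's rule is the closer of the two.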